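In the reaction as drawn, `CC[C@@:3]1(C2CCCC2)[CH2:5][C:1](=O)[O:8]1>>CC[C:3](C1CCCC1)=[CH2:5].O=[C:1]=[O:8]`, the ring carbon C3 carries an ethyl group and a cyclopentyl group, a saturated five-membered carbon ring joined to C3 through one of its ring carbons. Next to C3 stands C5, a methylene group, and next to C5 stands C1, a carbonyl carbon. The step drawn here, read from left to right, is a loss of carbon dioxide from a beta-lactone ([2+2] cycloreversion to an alkene).

The lactone `CC[C@@:3]1(C2CCCC2)[CH2:5][C:1](=O)[O:8]1` has a four-membered ring of C3, C5, C1 and O8, with the second oxygen on C1 doubly bonded outside the ring. C3 is a stereocentre, drawn with a defined configuration. One molecule stands on the left and two stand on the right. The first product, `CC[C:3](C1CCCC1)=[CH2:5]`, is an alkene with C3 as one alkene carbon and C5 as its methylene end, and it is drawn with no stereocentre. The second product, `O=[C:1]=[O:8]`, is carbon dioxide, in which C1 is bonded to O8 and to the former carbonyl oxygen alone. The ring opens at two bonds: C5-C1 breaks and C3-O8 breaks. C5-C3 rises to a double bond, and O8-C1 rises to a double bond.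

The comparison is of electronic energies in the gas phase; one set of geometries, optimised at B3LYP-D3(BJ)/def2-SVP, serves both levels; by reaction energy is meant the difference between the separate, relaxed molecules of the two sides. This step's reaction energy reads -9.1 kcal/mol at B3LYP/def2-SVP and -4.5 kcal/mol at B3LYP-D3(BJ)/def2-SVP; that is a shift of +4.6 kcal/mol. Among the 172 steps counted for this class, the median shift is +4.2 kcal/mol, with eight of ten between +3.4 kcal/mol and +4.8 kcal/mol; this step, one of those counted, lies inside that span. For a further step of this class, its reaction energy at B3LYP/def2-SVP plus 4.2 kcal/mol stands for the one at B3LYP-D3(BJ)/def2-SVP, usually to within 0.8 kcal/mol, as far as that span reaches from the median; it is the shift's spread that the margin measures: how near either level comes to the true value is another matter. Worked on this step, -9.1 kcal/mol plus 4.2 kcal/mol makes -4.9 kcal/mol; the value computed at B3LYP-D3(BJ)/def2-SVP is -4.5 kcal/mol, a gap of 0.4 kcal/mol, inside the margin.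

How often such an estimate holds was counted on some computed cases of the class; for further cases it may hold less often.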